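`CN(C)C(=O)[C@@:8]1(C(F)(F)F)[CH2:6][C:4](=O)[O:1]1`

C6-C4 and C8-O1 are the two bonds that have to be broken in `CN(C)C(=O)[C@@:8]1(C(F)(F)F)[CH2:6][C:4](=O)[O:1]1>>CN(C)C(=O)[C:8](C(F)(F)F)=[CH2:6].O=[C:4]=[O:1]`.

The step drawn here, read from left to right, is a loss of carbon dioxide from a beta-lactone ([2+2] cycloreversion to an alkene).

What has to be made in their place? No bond joins two atoms that were apart in the reactant. C6-C8 rises to a double bond, and O1-C4 rises to a double bond.

What is the reactant? It is a four-membered ring of C8, C6, C4 and O1. C4 carries a carbonyl oxygen outside the ring and is bonded to O1, so the ring is a cyclic ester.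

What sits at the reacting atoms? C8 bears a dimethylamide group, attached through its carbonyl carbon, and a trifluoromethyl group, and it is the one stereocentre of the reactant. C6 is a methylene carbon with two hydrogens.

What stands on the product side? There are two molecules. One is the alkene `[CH2:6]=[C:8](C(=O)N(C)C)C(F)(F)F`, with a methylene end at C6; C8, now bonded to three neighbours, is no stereocentre. The other is carbon dioxide, `O=[C:4]=[O:1]`, built from C4, O1 and the carbonyl oxygen on C4.

The comparison is of electronic energies in the gas phase; the two levels differ in how the energy is computed, not in the structures: the geometries are those of B3LYP-D3(BJ)/def2-SVP; reaction energies are differences between the separate, relaxed molecules of the two sides.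

At B3LYP-D3(BJ)/def2-SVP this step's reaction energy is -8.3 kcal/mol; at ωB97M-V/def2-TZVP it is -8.8 kcal/mol; that is a shift of -0.5 kcal/mol.

Among the 172 steps counted for this class, the median shift is +1.2 kcal/mol and eight of ten fall between +0.3 kcal/mol and +1.7 kcal/mol; among those counted, this step lies under that span.

On a further step of the class, the estimate of the reaction energy at ωB97M-V/def2-TZVP is the value at B3LYP-D3(BJ)/def2-SVP plus 1.2 kcal/mol, give or take 0.9 kcal/mol (how far that span reaches from its median); the margin tells how well the one level can stand in for the other in this class, not how accurate either is.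

Applied to this step, the rule turns -8.3 kcal/mol into -7.1 kcal/mol (plus 1.2 kcal/mol); the calculation at ωB97M-V/def2-TZVP has -8.8 kcal/mol; the two values lie 1.7 kcal/mol apart, outside the margin.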